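I start with the drawing: `C[Si](C)(C)CC[C:9]#[CH:7].C[S:6][OH:3]>>C[Si](C)(C)CC/[CH:9]=[CH:7]/[S@:6](C)=[O:3]`. C7 is the end of the triple bond and carries one hydrogen. C9 is the inner alkyne carbon, and it carries the chain. Two methylene groups stand between C9 and the silicon, and the silicon bears three methyl groups. On the other partner, S6 carries a methyl group and O3, and O3 carries H3.

Now I compare the two sides. The former H3 sits on C9 in the product, and S6 sits on C7. Two bonds form: C9-H3 and C7-S6. One breaks: O3-H3. C9-C7, triple on the left, is drawn double on the right. The sulfur-oxygen bond survives the step and is drawn double in the product. That settles the bookkeeping, and I move on.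

The step drawn here, read from left to right, is a syn addition of a sulfenic acid to an alkyne over five centres, giving the vinyl sulfoxide.

How high is the saddle point above the two molecules? Does that number stay put when I swap one kind of energy for the next? Which way does each swap push it? I need a convention before I write any number down.

Energies are given in electronic energy at ωB97M-V/def2-TZVP//B3LYP-D3(BJ)/def2-SVP in the gas phase, unless something else is named, and a barrier is counted from the separated molecules.

The bare electronic energy is my starting point, and the calculation gives a barrier above the separated molecules, in electronic energy at ωB97M-V/def2-TZVP//B3LYP-D3(BJ)/def2-SVP in the gas phase that comes to 15.5 kcal/mol. Zero-point energy is the next term, and with it I write down a barrier above the separated molecules, in electronic energy with zero-point energy at ωB97M-V/def2-TZVP//B3LYP-D3(BJ)/def2-SVP in the gas phase that comes to 14.3 kcal/mol.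

The enthalpy of activation is the difference in enthalpy between the saddle point and the separated molecules.

Here I note a barrier above the separated molecules, in enthalpy at ωB97M-V/def2-TZVP//B3LYP-D3(BJ)/def2-SVP in the gas phase that comes to 13.6 kcal/mol. Going from electronic energy to enthalpy at B3LYP-D3(BJ)/def2-SVP in the gas phase lowers the barrier, counted from the separated molecules, by 1.9 kcal/mol.

Now I take the free energy, with harmonic modes. This brings a barrier above the separated molecules, in free energy (harmonic, 1 atm) at ωB97M-V/def2-TZVP//B3LYP-D3(BJ)/def2-SVP in the gas phase that comes to 27.0 kcal/mol. Going from electronic energy to free energy (harmonic, 1 atm) at B3LYP-D3(BJ)/def2-SVP in the gas phase raises the barrier, counted from the separated molecules, by 11.5 kcal/mol.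

I swap the harmonic treatment of the low modes for the other one. That swap brings a barrier above the separated molecules, in free energy (low modes after Grimme, 1 atm) at ωB97M-V/def2-TZVP//B3LYP-D3(BJ)/def2-SVP in the gas phase that comes to 27.7 kcal/mol.

The standard state remains, and I change it for each treatment in turn. With harmonic modes I reach a barrier above the separated molecules, in free energy (harmonic, 1 M) at ωB97M-V/def2-TZVP//B3LYP-D3(BJ)/def2-SVP in the gas phase that comes to 25.1 kcal/mol. With the other treatment I reach a barrier above the separated molecules, in free energy (low modes after Grimme, 1 M) at ωB97M-V/def2-TZVP//B3LYP-D3(BJ)/def2-SVP in the gas phase that comes to 25.8 kcal/mol.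

Where does the step lead? It leads to `C[S@](=O)/C=C/CC[Si](C)(C)C`.

The path ends with a reaction energy between the minima at the two ends of the path, in electronic energy at B3LYP-D3(BJ)/def2-SVP in the gas phase that comes to -16.0 kcal/mol.

It also has a reaction energy between the minima at the two ends of the path, in electronic energy at ωB97M-V/def2-TZVP//B3LYP-D3(BJ)/def2-SVP in the gas phase that comes to -23.4 kcal/mol.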